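Two bonds have to change in `CC(C)(O)[N:8](C)[O:7][CH3:5]>>CC(C)(O)[N+:8](C)([O-:7])[CH3:5]`: C5-N8 forms and C5-O7 breaks. A carbon-nitrogen bond forms and a carbon-oxygen bond breaks: this step and the other members of its class, steps that start from one molecule, taken from two public data sets and computed anew, share this pattern of bonds. Membership goes by the changing bonds and by which of them share an atom, not by what else the molecule bears; the largest member has 10 non-hydrogen atoms.

The reactant is an open chain of eight non-hydrogen atoms, with no formal charge on any of them. Its centre is N8, a nitrogen with three single bonds: one to O7, one to a methyl group, and one to a carbon that carries a hydroxyl group and two methyl groups. That carbon has no hydrogen of its own, and N8 has none either. O7 has two single bonds, to N8 and to C5, and is the oxygen of a methoxy group on nitrogen. C5 is the methyl carbon of that methoxy group, and beyond O7 it bears three hydrogens. The reacting atoms make up a short chain, with O7 standing between C5 and N8. In the product, C5-N8 is the new bond, and C5 is a methyl group on nitrogen. N8 bears four single bonds, to C5, to O7, to the second methyl group and to the hydroxyl-bearing carbon, and it carries a formal positive charge. O7 has N8 as its sole neighbour and carries a formal negative charge.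

B3LYP-D3(BJ)/def2-SVP for energies, geometries and harmonic frequencies alike, an ideal gas at 298.15 K and 1 atm; in this class one molecule passes through the saddle point, and barriers count from the minimum at the reactant end of the path. A Gibbs free energy of activation adds to the electronic barrier the changes in zero-point energy, thermal enthalpy and, times minus the temperature, entropy. In electronic energy the barrier is 74.6 kcal/mol, in free energy 73.3 kcal/mol: this step's correction comes to -1.3 kcal/mol. 111 steps counted for the class: a median correction of -1.6 kcal/mol, four in five between -2.4 kcal/mol and -0.5 kcal/mol; this step's correction lies inside that range. For a further step of the class: its electronic barrier less 1.6 kcal/mol, margin 1.1 kcal/mol: enough in at least four of five counted steps. 74.6 kcal/mol less 1.6 kcal/mol leaves 73.0 kcal/mol; computed: 73.3 kcal/mol; the gap, 0.3 kcal/mol, lies inside the margin.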